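What sits on the reacting atoms before any energy is asked for? Look at the step as drawn: `c1ccc([C:2]2=[N:1][C@H:9](c3ccncc3)[CH2:8]2)cc1>>c1ccc([C:2](/[N:1]=[CH:9]\c2ccncc2)=[CH2:8])cc1`. A phenyl ring sits on C2, which is doubly bonded to N1. A pyridine ring sits on C9, which also carries one hydrogen, and C8, lying between C9 and C2, is a methylene. The ring as drawn has four atoms: C2, N1, C9 and C8. As drawn, from left to right, this step is a four-electron ring opening of a 1-azetine.

What has to change? C8-C9 breaks. C2-N1 drops to a single bond. C8-C2 rises to a double bond, and N1-C9 rises to a double bond.

A careful reader asks where the structures come from. The saddle point and the minima on both sides were optimised at B3LYP-D3(BJ)/def2-SVP, and every other level named below is a single point on those geometries. How high is the barrier, then, and how far does that number differ from level to level? Does the reaction energy have one sign at every level? What follows is electronic energy at B3LYP-D3(BJ)/def2-SVP in the gas phase wherever nothing else is named, with each barrier counted from the reactant at its lowest located minimum.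

Begin with the two single points whose names open like the geometry's own level. What does each do to the barrier? Going from B3LYP-D3(BJ)/def2-SVP to B3LYP/6-31G(d)//B3LYP-D3(BJ)/def2-SVP, in electronic energy in the gas phase, raises the barrier, counted from the reactant at its lowest located minimum, by 2.0 kcal/mol. Next, going from B3LYP-D3(BJ)/def2-SVP to B3LYP-D3(BJ)/def2-TZVP//B3LYP-D3(BJ)/def2-SVP, in electronic energy in the gas phase, lowers the barrier, counted from the reactant at its lowest located minimum, by 1.3 kcal/mol. A different functional comes now, at two basis sets. Going from B3LYP-D3(BJ)/def2-SVP to M06-2X/6-311+G(d,p)//B3LYP-D3(BJ)/def2-SVP, in electronic energy in the gas phase, raises the barrier, counted from the reactant at its lowest located minimum, by 4.0 kcal/mol. The second basis set needs the same check. Going from B3LYP-D3(BJ)/def2-SVP to M06-2X/def2-TZVP//B3LYP-D3(BJ)/def2-SVP, in electronic energy in the gas phase, raises the barrier, counted from the reactant at its lowest located minimum, by 3.9 kcal/mol. One more functional remains. Going from B3LYP-D3(BJ)/def2-SVP to ωB97X-D/def2-TZVP//B3LYP-D3(BJ)/def2-SVP, in electronic energy in the gas phase, raises the barrier, counted from the reactant at its lowest located minimum, by 5.6 kcal/mol.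

Those are differences; what are the barriers themselves? With the saddle point and the minima on both sides kept as optimised at B3LYP-D3(BJ)/def2-SVP, the barrier in electronic energy above the reactant at its lowest located minimum in the gas phase comes to 34.9 kcal/mol at B3LYP-D3(BJ)/def2-SVP, 36.9 kcal/mol at B3LYP/6-31G(d), 33.6 kcal/mol at B3LYP-D3(BJ)/def2-TZVP, 38.9 kcal/mol at M06-2X/6-311+G(d,p), 38.7 kcal/mol at M06-2X/def2-TZVP and 40.5 kcal/mol at ωB97X-D/def2-TZVP.

That leaves the question of the two sides. The step from ring to open chain carries a reaction energy in electronic energy between the separate, relaxed molecules of the two sides at B3LYP-D3(BJ)/def2-SVP in the gas phase that comes to -1.8 kcal/mol. Beside it stands a reaction energy in electronic energy between the separate, relaxed molecules of the two sides at B3LYP/6-31G(d)//B3LYP-D3(BJ)/def2-SVP in the gas phase that comes to 1.3 kcal/mol. Then comes a reaction energy in electronic energy between the separate, relaxed molecules of the two sides at B3LYP-D3(BJ)/def2-TZVP//B3LYP-D3(BJ)/def2-SVP in the gas phase that comes to -3.1 kcal/mol. The next single point yields a reaction energy in electronic energy between the separate, relaxed molecules of the two sides at M06-2X/6-311+G(d,p)//B3LYP-D3(BJ)/def2-SVP in the gas phase that comes to 1.9 kcal/mol. Its partner yields a reaction energy in electronic energy between the separate, relaxed molecules of the two sides at M06-2X/def2-TZVP//B3LYP-D3(BJ)/def2-SVP in the gas phase that comes to 1.1 kcal/mol. The remaining entry is a reaction energy in electronic energy between the separate, relaxed molecules of the two sides at ωB97X-D/def2-TZVP//B3LYP-D3(BJ)/def2-SVP in the gas phase that comes to 3.3 kcal/mol.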